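In the nitrone `C=C/[CH:3]=[N+:9](/C)[O-:2]`, C3 is the carbon end of the double bond to N9 and carries a vinyl group and one hydrogen; N9 bears a methyl group and the formal positive charge, and O2, bonded to N9, bears the formal negative charge. In the imine `FC(F)(F)[N:6]=[CH2:5]`, the double bond joins N6, which carries the trifluoromethyl group, to C5, a methylene end. The product as drawn is `C=C[C@@H:3]1[N:9](C)[O:2][CH2:5][N:6]1C(F)(F)F`.

The step drawn here, read from left to right, is a 1,3-dipolar cycloaddition of a nitrone to an imine.

Two bonds form: C3-N6 joins the carbon of the nitrone to the nitrogen of the imine, and O2-C5 joins the oxygen of the nitrone to the methylene carbon of the imine. C3-N9 drops to a single bond, and N6-C5 drops to a single bond. The product is uncharged, and its ring has five atoms: C3, N9, O2, C5 and N6. C3 is a stereocentre in the product, drawn with one configuration. The transition state of this step is exo, with the trifluoromethyl group on N6, the nitrogen of the imine, pointing away from N9, the middle atom of the dipole.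

No structure was relaxed in a solvent model: each such model acts on the gas-phase geometries as they are; the zero of every barrier is the separated molecules; barriers are told in electronic energy, at B3LYP-D3(BJ)/def2-SVP. This step has a barrier of 5.0 kcal/mol in the gas phase and one of 5.8 kcal/mol in a conductor-like polarizable continuum model of toluene; the shift with the change of medium is +0.8 kcal/mol. Looking at all 63 counted steps of this class, this change of medium moves the barrier by +1.9 kcal/mol in the median; +1.2 kcal/mol to +2.5 kcal/mol covers eight of ten steps; this step belongs to those counted and lies below that span. With a further step of the class in view, the class's rule gives that step's barrier in the conductor-like model of toluene as the one in the gas phase plus 1.9 kcal/mol; the margin that goes with the estimate is 0.7 kcal/mol (so far does the span reach from its median); what the margin covers is the shift's spread among the counted steps, not a model's error. Carried out on this step, the rule gives 5.0 kcal/mol plus 1.9 kcal/mol, that is 6.9 kcal/mol, beside 5.8 kcal/mol computed in the conductor-like model of toluene, a distance of 1.1 kcal/mol, outside the margin; without the 1.9 kcal/mol of the rule the gap is 0.8 kcal/mol, the smaller of the two: here the 1.9 kcal/mol takes the estimate further off.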